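Start with the groups around the reacting atoms in `Cl[C:8]#[N+:7][O-:9].O=C1C=CC(=O)[CH:4]=[C:6]1F>>O=C1C=CC(=O)[C@H:4]2[C:8](Cl)=[N:7][O:9][C@@:6]12F`. On the left, `[O-:9][N+:7]#[C:8]Cl` is a nitrile oxide with a chlorine on its carbon, C8, and `O=C1C=CC(=O)C(F)=C1` is a benzoquinone with one fluorine on its ring. The step drawn here, read from left to right, is a 1,3-dipolar cycloaddition of a nitrile oxide to an alkene.

In the nitrile oxide, the chain runs C8, N7, O9, with a formal plus charge on N7 and a formal minus charge on O9. The alkene partner reacts through its ring double bond C4-C6: C4 carries a hydrogen, C6 carries the fluorine, and each of the two is bonded to a ring carbonyl carbon. On the right stands `O=C1C=CC(=O)[C@:6]2(F)[O:9][N:7]=[C:8](Cl)[C@H:4]12`, a bicyclic compound with a new ring fused to the six-membered quinone ring along C4-C6. Two bonds are new, C8-C4 and O9-C6, and none is gone outright. C4-C6 drops to a single bond, and C8-N7, triple on the left, is a double bond on the right. The new ring runs C4, C8, N7, O9, C6 and back to C4, five atoms with oxygen and nitrogen side by side. The formal charges on N7 and O9 are gone. C6 has single bonds to fluorine, O9, C4 and a carbonyl carbon, and both C4 and C6 are stereocentres as drawn.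

The comparison is of electronic energies in the gas phase; each reaction energy is taken between the separate, relaxed molecules of the two sides; the geometries come from B3LYP-D3(BJ)/def2-SVP and stay the same at both levels. This step's reaction energy is -48.1 kcal/mol at B3LYP-D3(BJ)/def2-SVP and -43.9 kcal/mol at B3LYP-D3(BJ)/def2-TZVP; the shift is +4.2 kcal/mol. In this class, with 1,539 steps counted, the median shift is +4.4 kcal/mol, with eight of ten between +3.3 kcal/mol and +5.6 kcal/mol; this step, one of those counted, lies inside that span. For a further step in this class, its reaction energy at B3LYP-D3(BJ)/def2-SVP plus 4.4 kcal/mol stands for the one at B3LYP-D3(BJ)/def2-TZVP; the margin is 1.2 kcal/mol (how far the span above reaches from its median); it is the shift's spread that the margin measures: how near either level comes to the true value is another matter. Applied to this step, the rule turns -48.1 kcal/mol into -43.7 kcal/mol (plus 4.4 kcal/mol), against -43.9 kcal/mol at B3LYP-D3(BJ)/def2-TZVP; the difference, 0.2 kcal/mol, is inside the margin. With the geometries unchanged, a better level, ωB97M-V/def2-TZVP, gives this step a reaction energy of -56.8 kcal/mol.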